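`O=[C:9]=[CH:4]/[CH:2]=[CH:6]\[CH:1]=[CH:7]/c1ccoc1`

Look at C9 and C7, and ask which bonds have to be made and broken: `O=[C:9]=[CH:4]/[CH:2]=[CH:6]\[CH:1]=[CH:7]/c1ccoc1>>O=[C:9]1[CH:4]=[CH:2][CH:6]=[CH:1][C@@H:7]1c1ccoc1`. The step drawn here, read from left to right, is a six-electron ring closure of a dienylketene to a cyclohexa-2,4-dienone. What do you have on the left? An open chain with a ketene at one end, C9 as the ketene's central carbon, running through C4, C2, C6 and C1 out to C7. What do you have on the right? A six-membered carbon ring, a cyclic ketone. Which bond is new? C9-C7 forms, and it closes the ring. Which bonds are gone? No atom leaves its partner here; you only have to redraw the double bonds. C9-C4 drops to a single bond, C2-C6 drops to a single bond, and C1-C7 drops to a single bond. C4-C2 rises to a double bond, and C6-C1 rises to a double bond. What sits at the two reacting atoms? C9 carries the oxygen and no hydrogen. C7 carries one hydrogen and a furan ring, joined through the ring carbon one removed from the furan oxygen. On the product side, C7 has four single bonds, to C1, to C9, to that hydrogen and to the furan ring, and you see it drawn as a stereocentre. One set of geometries, optimised at B3LYP-D3(BJ)/def2-SVP, serves both levels; reaction energies are differences between the reactant and the product, each at its lowest located minimum; electronic energies in the gas phase are used throughout. At B3LYP-D3(BJ)/def2-SVP this step's reaction energy is -19.6 kcal/mol; at B3LYP-D3(BJ)/def2-TZVP it is -16.5 kcal/mol: the reaction energy shifts by +3.1 kcal/mol. In this class, with 127 steps counted, the shift has its median at +3.3 kcal/mol; +2.5 kcal/mol to +4.2 kcal/mol holds eight of ten; among those counted, this step lies inside that span. With a further step of this class in hand, its reaction energy at B3LYP-D3(BJ)/def2-SVP plus 3.3 kcal/mol stands for the one at B3LYP-D3(BJ)/def2-TZVP, with a margin of 0.9 kcal/mol, that span's farthest reach from its median; that margin is on the change of level alone. Worked on this step, -19.6 kcal/mol plus 3.3 kcal/mol makes -16.3 kcal/mol, where B3LYP-D3(BJ)/def2-TZVP gives -16.5 kcal/mol; 0.2 kcal/mol apart, inside the margin.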